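Let me start you off with the drawing, and keep your eye on the atoms that carry labels. Here is the whole step on the board: `O=[N+]([O-])c1ccc(-[c:6]2[o:9][c:7](=O)[s:5][n:3]2)s1>>O=[C:7]=[O:9].O=[N+]([O-])c1ccc([C:6]#[N+:3][S-:5])s1`. The step drawn here, read from left to right, is a loss of carbon dioxide from a 1,3,4-oxathiazol-2-one to a nitrile sulfide.

On the left you see a five-membered ring with a thiophene ring attached to it. The thiophene ring carries a nitro group, and you find both of them unchanged on the right-hand side. Now go round the five-membered ring with me. C6 is the atom that bears the thiophene, and its ring neighbours are N3 and O9. O9 is joined to C7, which bears a carbonyl oxygen outside the ring. C7 has S5 as its other neighbour, and S5 is joined to N3, which brings you back to C6.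

Now compare the two sides. Two bonds break, C6-O9 and S5-C7, and the five-membered ring is gone on the right. C7 and O9 leave with the carbonyl oxygen as carbon dioxide, and there C7-O9 rises to a double bond. The other fragment keeps the thiophene on C6. The drawing gives this fragment a triple bond C6-N3, with a formal positive charge on N3 and a formal negative charge on S5. Two things stay open for you: where on the path the transition state lies, and how high it stands. For both you need the calculation.

A word on the numbers we will use. Energies are given in electronic energy at B3LYP-D3(BJ)/def2-SVP in the gas phase, unless something else is named, and a barrier is counted from the minimum at the reactant end of the path. Bond orders are Wiberg bond orders in the IAO basis.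

Now follow the path, and watch C6-O9 and S5-C7 as you go. 1% into the stretch of the path in which the bonds change, the electronic energy at B3LYP-D3(BJ)/def2-SVP in the gas phase stands at 5.7 kcal/mol above the minimum at the reactant end of the path; C6-O9 is 1.43 Å long (bond order 0.98), S5-C7 is 1.86 Å long (0.96). Where does the transition state lie? The transition state comes at 51% of the stretch of the path in which the bonds change. How high does it stand? The calculation finds a barrier in electronic energy above the minimum at the reactant end of the path at B3LYP-D3(BJ)/def2-SVP in the gas phase that comes to 35.3 kcal/mol. Right beside it comes a barrier in electronic energy above the minimum at the reactant end of the path at ωB97M-V/def2-TZVP//B3LYP-D3(BJ)/def2-SVP in the gas phase that comes to 44.5 kcal/mol. How far have the two breaking bonds come at that point? The two breaking bonds have made 63% of their change in bond order at the transition state, on average: by that measure (under 40% early, over 60% late) it is late; where it lies on the way, in per cent of the stretch, is another measure. Along the path the bonds change in one stage.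

Now return to C6-O9 and S5-C7 on the other side of the transition state. 96% into the stretch of the path in which the bonds change, the electronic energy at B3LYP-D3(BJ)/def2-SVP in the gas phase stands at 21.4 kcal/mol above the minimum at the reactant end of the path; C6-O9 is 2.40 Å long (bond order 0.03), S5-C7 is 2.69 Å long (0.11). At 96% of that stretch the path is not yet at its end: the energy there lies 13.8 kcal/mol above the minimum at the product end of the path. For the step as a whole, the calculation gives a 7.6 kcal/mol reaction energy in electronic energy between the minima at the two ends of the path at B3LYP-D3(BJ)/def2-SVP in the gas phase. This step's reaction energy is better taken from ωB97M-V/def2-TZVP, which on the same geometries gives +18.9 kcal/mol.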